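You asked what "the barrier" of this step means, given that several numbers seem to carry that name.

Start with the drawing: `CO[C:3](=O)[C@:5]1(C)[CH:4]=[CH:9][CH:7]=[C:2]1Br>>CO[C:3](=O)[C@H:4]1[C:5](C)=[C:2](Br)[CH:7]=[CH:9]1`. The ring in the reactant has five carbons. Ring carbon C5 carries the ester carbon C3 and a methyl group. One neighbour of C5 is C4, which bears a hydrogen, and the other is C2, which bears the bromine. Between C4 and C2 lie C9 and C7. In the drawing, C3-C5 breaks and the new bond C3-C4 forms. In the ring, C5-C2 rises to a double bond and C4-C9 drops to a single bond; C9-C7 rises to a double bond and C7-C2 drops to a single bond.

The step drawn here, read from left to right, is a [1,5]-sigmatropic shift of an acyl group around a cyclopentadiene ring.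

The forecaster reasoned that the carbonyl carbon of the ester would be a good migrating centre. It reasoned that the empty pi orbital of that carbon could interact with a developing allylic pi system. The ester should therefore move readily around the ring. The forecaster reasoned that methyl and bromine on double-bond carbons would give a more stabilised diene in the product. It argued that the saturated carbon would also gain from carrying only the ester and a hydrogen. The product should therefore lie below the reactant.

Now to the numbers, one kind of energy at a time. Barriers are counted from the reactant at its lowest located minimum; unless something else is named they are given in electronic energy, in the gas phase, at ωB97M-V/def2-TZVP//B3LYP-D3(BJ)/def2-SVP. For the bare electronic energy, the calculation finds a barrier of 31.2 kcal/mol in electronic energy above the reactant at its lowest located minimum at ωB97M-V/def2-TZVP//B3LYP-D3(BJ)/def2-SVP in the gas phase. The blind forecast of 24.0 kcal/mol for the barrier in electronic energy above the reactant at its lowest located minimum at ωB97M-V/def2-TZVP//B3LYP-D3(BJ)/def2-SVP in the gas phase came out 7.2 kcal/mol too low.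

Next on the ladder comes a barrier of 29.7 kcal/mol in electronic energy with zero-point energy above the reactant at its lowest located minimum at ωB97M-V/def2-TZVP//B3LYP-D3(BJ)/def2-SVP in the gas phase. Enthalpy brings a barrier of 29.6 kcal/mol in enthalpy above the reactant at its lowest located minimum at ωB97M-V/def2-TZVP//B3LYP-D3(BJ)/def2-SVP in the gas phase. The harmonic treatment gives a barrier of 30.1 kcal/mol in free energy (harmonic, 1 atm) above the reactant at its lowest located minimum at ωB97M-V/def2-TZVP//B3LYP-D3(BJ)/def2-SVP in the gas phase.

The standard state of a free energy is the fixed concentration of dissolved species, or the fixed pressure of a gas, to which that free energy refers. Changing that reference gives a barrier of 30.1 kcal/mol in free energy (harmonic, 1 M) above the reactant at its lowest located minimum at ωB97M-V/def2-TZVP//B3LYP-D3(BJ)/def2-SVP in the gas phase. Treating the low modes separately brings a barrier of 29.7 kcal/mol in free energy (low modes after Grimme, 1 atm) above the reactant at its lowest located minimum at ωB97M-V/def2-TZVP//B3LYP-D3(BJ)/def2-SVP in the gas phase. Both changes at once give a barrier of 29.7 kcal/mol in free energy (low modes after Grimme, 1 M) above the reactant at its lowest located minimum at ωB97M-V/def2-TZVP//B3LYP-D3(BJ)/def2-SVP in the gas phase.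

There remains the question of where the count starts. It can start at the foot of the path itself, and then the climb comes to a barrier of 29.9 kcal/mol in electronic energy above the minimum at the reactant end of the path at ωB97M-V/def2-TZVP//B3LYP-D3(BJ)/def2-SVP in the gas phase.

Finally, consider where the step leads. The step ends with a reaction energy in electronic energy between the minima at the two ends of the path at ωB97M-V/def2-TZVP//B3LYP-D3(BJ)/def2-SVP in the gas phase that comes to -3.1 kcal/mol. The geometry level gives a reaction energy in electronic energy between the minima at the two ends of the path at B3LYP-D3(BJ)/def2-SVP in the gas phase that comes to -3.7 kcal/mol. Another count yields a reaction energy in electronic energy between the separate, relaxed molecules of the two sides at ωB97M-V/def2-TZVP//B3LYP-D3(BJ)/def2-SVP in the gas phase that comes to -2.6 kcal/mol. The blind forecast of -4.0 kcal/mol for the reaction energy in electronic energy between the separate, relaxed molecules of the two sides at ωB97M-V/def2-TZVP//B3LYP-D3(BJ)/def2-SVP in the gas phase came out 1.4 kcal/mol too low, which counts as a hit.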